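What is the barrier to the addition of `C[CH:2]=[O:7]` across the ketene `C[C:5](=[C:3]=O)C(C)C`, and how does its value depend on the way it is counted?

C5 of the ketene carries a methyl group and an isopropyl group, and it is doubly bonded to C3, which bears the carbonyl oxygen. In the aldehyde, C2 carries a methyl group and a hydrogen and is doubly bonded to O7. Two bonds form, C5-C2 and C3-O7; C5-C3 drops to a single bond, and C2-O7 drops to a single bond. The product `CC(C)[C@@]1(C)C(=O)O[C@@H]1C` is a lactone with a four-membered ring.

From these structures one would expect the central carbon C3 to be strongly electrophilic. O7 should therefore reach for C3 first, and C5 should then close onto C2 with negative charge building there. The forecaster reasoned that the resulting charge separation would find no help from a Lewis acid or a polar medium. It reasoned that the alkyl groups on C5 would make that carbon more nucleophilic, but it expected them to hinder the approach to C5 as well. The forecaster judged the aldehyde an ordinary one that should do little to lower the barrier. For the overall energy, the forecaster reasoned that trading two pi bonds for two sigma bonds would pay strongly, and it expected the four-membered ring and the substituted ring carbon to give some of that back.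

For the numbers that answer the question, the level is ωB97M-V/def2-TZVP//B3LYP-D3(BJ)/def2-SVP in the gas phase and the energies are given in electronic energy, unless something else is named; a barrier is counted from the separated molecules. The calculation gives a barrier in electronic energy above the separated molecules at ωB97M-V/def2-TZVP//B3LYP-D3(BJ)/def2-SVP in the gas phase that comes to 26.5 kcal/mol. The blind forecast of 31.0 kcal/mol for the barrier in electronic energy above the separated molecules at ωB97M-V/def2-TZVP//B3LYP-D3(BJ)/def2-SVP in the gas phase lies 4.5 kcal/mol over the calculated value. The step as a whole has a -35.8 kcal/mol reaction energy in electronic energy between the separate, relaxed molecules of the two sides at ωB97M-V/def2-TZVP//B3LYP-D3(BJ)/def2-SVP in the gas phase. The blind forecast of -24.0 kcal/mol for the reaction energy in electronic energy between the separate, relaxed molecules of the two sides at ωB97M-V/def2-TZVP//B3LYP-D3(BJ)/def2-SVP in the gas phase lies 11.8 kcal/mol over the calculated value.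

Now the starting point of the count. The same saddle point has a barrier in electronic energy above the complex of the two partners at ωB97M-V/def2-TZVP//B3LYP-D3(BJ)/def2-SVP in the gas phase that comes to 30.5 kcal/mol. Counted from the complex of the two partners the barrier in electronic energy at B3LYP-D3(BJ)/def2-SVP in the gas phase is 5.5 kcal/mol higher than counted from the separated molecules. Keep basis-set superposition in mind: with a double-zeta basis, partners that sit close use each other's basis functions, so the complex and the saddle point both come out a few kcal/mol too low relative to the separated molecules.

Next comes the level of theory, with the structures kept as they are. On the geometries optimised at B3LYP-D3(BJ)/def2-SVP, the saddle point's and those of the minima on both sides, the barrier in electronic energy above the separated molecules in the gas phase comes to 21.5 kcal/mol at B3LYP-D3(BJ)/def2-SVP, 21.0 kcal/mol at B3LYP-D3(BJ)/6-31G(d), 27.3 kcal/mol at M06-2X/def2-TZVP, 22.3 kcal/mol at PBE0-D3(BJ)/def2-TZVP and 26.5 kcal/mol at ωB97M-V/def2-TZVP. Taken one at a time, in electronic energy in the gas phase, the change from B3LYP-D3(BJ)/def2-SVP to B3LYP-D3(BJ)/6-31G(d)//B3LYP-D3(BJ)/def2-SVP moves the barrier, counted from the separated molecules, by 0.5 kcal/mol, which counts as about the same. Next, in electronic energy in the gas phase, the change from B3LYP-D3(BJ)/def2-SVP to PBE0-D3(BJ)/def2-TZVP//B3LYP-D3(BJ)/def2-SVP moves the barrier, counted from the separated molecules, by 0.7 kcal/mol, which counts as about the same. Then, in electronic energy in the gas phase, the change from B3LYP-D3(BJ)/def2-SVP to M06-2X/def2-TZVP//B3LYP-D3(BJ)/def2-SVP raises the barrier, counted from the separated molecules, by 5.8 kcal/mol.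

Last comes the medium. Going from the gas phase to a conductor-like polarizable continuum model of acetonitrile at B3LYP-D3(BJ)/def2-SVP, in electronic energy, moves the barrier, counted from the separated molecules, by 0.1 kcal/mol, which counts as about the same, and going from the gas phase to the SMD (solvation model based on density) continuum model of acetonitrile at B3LYP-D3(BJ)/def2-SVP, in electronic energy, moves the barrier, counted from the separated molecules, by 0.2 kcal/mol, which counts as about the same. Going from the gas phase to a conductor-like polarizable continuum model of toluene at B3LYP-D3(BJ)/def2-SVP, in electronic energy, moves the barrier, counted from the separated molecules, by 0.0 kcal/mol, which counts as about the same, and going from the gas phase to the SMD (solvation model based on density) continuum model of toluene at B3LYP-D3(BJ)/def2-SVP, in electronic energy, moves the barrier, counted from the separated molecules, by 0.6 kcal/mol, which counts as about the same.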